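On seeing `F[B:2](F)[CH2:4]/[CH:7]=[CH:1]/c1cccc(Cl)c1>>F[B:2](F)[C@@H:1](c1cccc(Cl)c1)[CH:7]=[CH2:4]`, the forecaster pictured boron moving along the three-carbon chain, its vacant p orbital reaching across the pi system. The drawing fixes what has to change. In the reactant, B2 is bonded to two fluorines and to the methylene carbon C4; C4 is joined to C7, and C7 is double-bonded to C1, which carries the meta-chlorophenyl ring. In the product, B2 is bonded to C1, which keeps the ring, and C7 is double-bonded to C4, now a terminal methylene. The bond B2-C1 forms and B2-C4 breaks, while C7-C1 drops to a single bond and C4-C7 rises to a double bond.

The step drawn here, read from left to right, is a 1,3-borotropic shift of an allylboron compound.

The forecaster reasoned that the electron pair of B2-C4 would slide through the chain toward C1, and that the empty boron orbital would accept it at that end. The forecaster pictured a bridged and roughly symmetric transition state in which boron would hold partial bonds to both C4 and C1. The barrier was thought to depend on several opposing effects. The forecaster argued that the two fluorines would donate into the vacant orbital and blunt the electrophilicity of boron; it reasoned that this would weaken the bridging interaction and push the barrier upward. The ring on C1 was thought to stabilise the negative charge building at that carbon, which should lower the barrier somewhat. The forecaster reasoned that the loss of conjugation between the double bond and the ring would count against the step. The forecaster concluded that the barrier would be set by the balance of these effects. It expected both boron-carbon bonds to have the length of partial bonds, with B2-C1 the shorter of the two. The transition state as a whole should be central.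

How long are the two boron-carbon bonds at the saddle point, what does the transition state look like, and how high is the barrier?

In the calculation, the path has a single stage. The path starts from a reactant with B2-C4 measuring 1.57 Å at the reactant end of the path. The optimised saddle point has B2-C4 measuring 1.87 Å at the transition state. The forecast of 2.24 Å for B2-C4 came out 0.37 Å too long. The same structure has B2-C1 measuring 1.81 Å. The forecast of 2.12 Å for B2-C1 came out 0.31 Å too long. Compared directly, B2-C4 at the transition state, 1.87 Å, is longer than B2-C1, 1.81 Å. The minimum on the other side has B2-C1 measuring 1.58 Å at the product end of the path.

The look of the transition state calls for a measure of bonding as well as distance, and by bond order is meant the Wiberg bond order in the IAO basis, by charge the IAO charge, at B3LYP-D3(BJ)/def2-SVP. The two boron-carbon contacts at the saddle point carry a bond order of 0.53 for B2-C1 at the transition state and a bond order of 0.50 for B2-C4. Along the carbon chain, the same structure has a bond order of 1.32 for C4-C7 and a bond order of 1.21 for C7-C1. Set against the two ends of the path, B2-C1 has made 56% of its change in bond order, and B2-C4 has made 49% of its change in bond order. Taking the pair as one measure, the two forming and breaking bonds have made 53% of their change in bond order on average, and the calculation gives a synchronicity of 0.94 at the transition state. The blind forecast that the transition state would be central holds: this is a central transition state.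

The energies remain, and unless something else is named, an energy here is an electronic energy at B3LYP-D3(BJ)/def2-TZVP on geometries from B3LYP-D3(BJ)/def2-SVP in the gas phase, and a barrier is counted from the minimum at the reactant end of the path. The overall balance of the step is a 6.4 kcal/mol reaction energy in electronic energy between the minima at the two ends of the path at B3LYP-D3(BJ)/def2-TZVP//B3LYP-D3(BJ)/def2-SVP in the gas phase. The climb to the saddle point comes out as a 35.5 kcal/mol barrier in electronic energy above the minimum at the reactant end of the path at B3LYP-D3(BJ)/def2-TZVP//B3LYP-D3(BJ)/def2-SVP in the gas phase. The blind forecast of 22.0 kcal/mol for the barrier in electronic energy above the minimum at the reactant end of the path at B3LYP-D3(BJ)/def2-TZVP//B3LYP-D3(BJ)/def2-SVP in the gas phase came out 13.5 kcal/mol too low.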